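`FC(F)(F)[C:1]1=[CH:4][C@@H:9](c2ccccc2)[O:2]1>>FC(F)(F)[C:1](/[CH:4]=[CH:9]/c1ccccc1)=[O:2]`

`FC(F)(F)[C:1]1=[CH:4][C@@H:9](C2CC2)[O:2]1>>FC(F)(F)[C:1](/[CH:4]=[CH:9]/C1CC1)=[O:2]`

One class holds both reactions shown: taken from left to right as drawn, either one is a four-electron ring opening of a 2H-oxete.

Both the phenyl member and the cyclopropyl member start from a four-membered ring with one oxygen atom and a trifluoromethyl group, and both end in an open chain that keeps the trifluoromethyl group. The ring atoms on the left-hand side are C1, C4, C9 and O2, with the trifluoromethyl group on C1. On the right-hand side the ring is gone: C1 is a carbonyl carbon, and C4 and C9 form an alkene attached to it. In both reactions O2-C9 breaks, O2-C1 rises to a double bond, C4-C9 rises to a double bond, and C1-C4 drops to a single bond. The one group that is changed is the substituent on C9: a phenyl group in the phenyl member and a cyclopropyl group in the cyclopropyl member. On each side this group sits directly on C9, an atom whose bonds change. On the left-hand side C9 is a stereocentre bonded to both O2 and C4; on the right-hand side C9 is no stereocentre, and C4 is its one bonded partner among the labelled atoms.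

Neither the kind of energy nor the medium changes: each number is an electronic reaction energy in the gas phase; for both members the reaction energy is taken between the reactant and the product, each at its lowest located minimum, right-hand side less left-hand side; which member has the lower, that is the more negative, reaction energy is said only for differences above 1.0 kcal/mol; at neither level is a structure relaxed again: reactants and products stand as optimised at B3LYP-D3(BJ)/def2-SVP.

For the reaction energy at M06-2X/def2-TZVP the calculation returns -28.1 kcal/mol for the phenyl member and -26.8 kcal/mol for the cyclopropyl member: a difference of 1.3 kcal/mol, and the phenyl member lies lower.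

At ωB97M-V/def2-TZVP, -27.6 kcal/mol is computed as the reaction energy of the phenyl member, -26.4 kcal/mol as that of the cyclopropyl member; the phenyl member's reaction energy is the lower of the two, by 1.2 kcal/mol.

The cyclopropyl member's reaction energy less the phenyl member's equals the energy of an exchange on paper, in which the cyclopropyl member's reaction runs forwards and the phenyl member's backwards.

The phenyl member's reaction energy shifts by +0.5 kcal/mol between M06-2X/def2-TZVP and ωB97M-V/def2-TZVP; the cyclopropyl member's shifts by +0.4 kcal/mol; the difference between the two changes by 0.1 kcal/mol, from +1.3 kcal/mol to +1.2 kcal/mol.

For 368 pairs from 264 reactions of the class, this change of level shifts a reaction energy by 0.3 kcal/mol and the difference within a pair by 0.4 kcal/mol, median sizes; in eight pairs out of ten the difference changes by at most 0.8 kcal/mol; for the 296 pairs that can be ranked at M06-2X/def2-TZVP, the ranking at ωB97M-V/def2-TZVP is the same in 280, reversed in none and too close to call in 16; that count includes this pair.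

If a further pair from the class is to be judged, no correction is applied: the difference at M06-2X/def2-TZVP is taken over at ωB97M-V/def2-TZVP, and eight times out of ten that misses by 0.8 kcal/mol or less; of the 296 ranked pairs the ranking survives in 280; single reaction energies are shifted no more than differences in this class: 0.3 kcal/mol against 0.4 kcal/mol in the median; whether either level is right in itself, these counts do not say.

This pair's own difference changes by 0.1 kcal/mol between the two settings, within the rule's 0.8 kcal/mol; the ranking is the same both times: the phenyl member lies lower at M06-2X/def2-TZVP and at ωB97M-V/def2-TZVP.

How often such an estimate holds was counted on some computed cases of the class; for further cases it may hold less often.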